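Let us put the step on the board and read the groups off it: `CC[CH:8]=[N+:7]=[N-:1].C/[CH:3]=[CH:4]\C=O>>CC[C@H:8]1[N:7]=[N:1][C@@H:3](C)[C@H:4]1C=O`. C8 carries an ethyl group and one hydrogen, and it is bonded to N7, which bears the formal positive charge; N1, at the end of the chain, bears the formal negative charge. On the other partner, C3 carries a methyl group, and C4 carries the aldehyde group. Two bonds form, C8-C4 and N1-C3. C8-N7 drops to a single bond, and C4-C3 drops to a single bond. In the product we can count a ring of five atoms, with the methyl group on C3 beside N1 and the aldehyde group on C4 beside C8.

As drawn, from left to right, this step is a 1,3-dipolar cycloaddition of a diazo compound to an alkene.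

The saddle point and the minima on both sides are optimised at B3LYP-D3(BJ)/def2-SVP, and every other level here is a single point on those geometries. At the saddle point, the reacting atoms form a ring of five atoms, and the arrangement is s-trans: the carbonyl group on C4 has its oxygen on the side of its bond to C4 away from the double bond C4-C3.

So we have three questions on the board. How high is this saddle point? What energy separates the two sides? How far do these numbers differ from one level to another?

The setting, unless another is named: electronic energy, B3LYP-D3(BJ)/def2-SVP, the gas phase, with a barrier measured from the separated molecules.

We begin where the geometries come from. The calculation gives a barrier that comes to 7.8 kcal/mol in electronic energy above the separated molecules at B3LYP-D3(BJ)/def2-SVP in the gas phase. For the two sides of the step, we write down a reaction energy of -30.6 kcal/mol in electronic energy between the separate, relaxed molecules of the two sides at B3LYP-D3(BJ)/def2-SVP in the gas phase.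

Now we change the basis set and take B3LYP-D3(BJ)/def2-TZVP. On the same structures we find a barrier that comes to 9.3 kcal/mol in electronic energy above the separated molecules at B3LYP-D3(BJ)/def2-TZVP//B3LYP-D3(BJ)/def2-SVP in the gas phase. The two sides of the step stand at a reaction energy of -27.4 kcal/mol in electronic energy between the separate, relaxed molecules of the two sides at B3LYP-D3(BJ)/def2-TZVP//B3LYP-D3(BJ)/def2-SVP in the gas phase. In electronic energy in the gas phase, the change from B3LYP-D3(BJ)/def2-SVP to B3LYP-D3(BJ)/def2-TZVP//B3LYP-D3(BJ)/def2-SVP raises the barrier, counted from the separated molecules, by 1.5 kcal/mol.

What remains is M06-2X/6-31G(d), which differs from the geometry's level in both functional and basis set. Here the computed result is a barrier that comes to 8.1 kcal/mol in electronic energy above the separated molecules at M06-2X/6-31G(d)//B3LYP-D3(BJ)/def2-SVP in the gas phase. For the two sides, we note a reaction energy of -41.3 kcal/mol in electronic energy between the separate, relaxed molecules of the two sides at M06-2X/6-31G(d)//B3LYP-D3(BJ)/def2-SVP in the gas phase. In electronic energy in the gas phase, the change from B3LYP-D3(BJ)/def2-SVP to M06-2X/6-31G(d)//B3LYP-D3(BJ)/def2-SVP moves the barrier, counted from the separated molecules, by 0.3 kcal/mol: the two values count as about the same. Outside that comparison, ωB97M-V/def2-TZVP, which benchmarks usually find more accurate, gives this step a reaction energy of -39.1 kcal/mol on the same geometries.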